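Start with the groups that sit on or next to the reacting atoms in the step as drawn: `C[N-:7][N+:8]#[C:4]C(F)(F)F.CC(C)[C:3]#[CH:6]>>CC(C)[c:3]1[c:4](C(F)(F)F)[n:8][n:7](C)[cH:6]1`. As drawn, from left to right, this step is a 1,3-dipolar cycloaddition of a nitrile imine to an alkyne. What do you see on the left? The nitrile imine is a chain of N7, N8 and C4. N7 carries a methyl group and the formal negative charge. N8 stands between N7 and C4, carries the formal positive charge and bears no substituent. C4 is joined to N8 by a triple bond and carries a trifluoromethyl group. And the other molecule? It is a terminal alkyne: C3 and C6 are joined by a triple bond, C3 carries an isopropyl group, and C6 carries a hydrogen. Now, which bonds must change? You can read two new bonds off the labels, both between the two molecules. C4-C3 forms, joining the carbon with the trifluoromethyl group to the carbon with the isopropyl group. N7-C6 forms, joining the methylated nitrogen to the carbon with the hydrogen. C4-N8 drops to a double bond, and C3-C6 drops to a double bond. What is new in the product? A five-membered ring closes, with N7 and N8 as neighbours in it and with the formal charges gone, while the methyl group, the trifluoromethyl group, the isopropyl group and the hydrogen stay on N7, C4, C3 and C6. The geometries come from B3LYP-D3(BJ)/def2-SVP; the barriers, electronic energies in the gas phase, count from the separated molecules. Between B3LYP/def2-SVP and B3LYP-D3(BJ)/def2-SVP this step's barrier moves by -6.9 kcal/mol: from 10.4 kcal/mol to 3.5 kcal/mol. That move has a median of -5.8 kcal/mol in its class (103 steps computed alike) and runs from -7.5 kcal/mol to -4.8 kcal/mol in eight of ten: this step lies inside that span. What to allow for on a next step of this class computed alike: 1.7 kcal/mol around the barrier at B3LYP/def2-SVP with the class's median added, as in eight of ten or more of these steps. This step's own sum, 4.6 kcal/mol, misses its barrier at B3LYP-D3(BJ)/def2-SVP by 1.1 kcal/mol: within the allowance; with nothing added the two barriers lie 6.9 kcal/mol apart; this step is itself among the 103 steps counted.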